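The ring in which the bonds change holds five reacting atoms at the transition state, and the reaction that builds it is this: `CC/[CH:3]=[N+:4](/C)[O-:5].FC(F)(F)[C:1]#[CH:2]>>CC[C@@H:3]1[N:4](C)[O:5][CH:2]=[C:1]1C(F)(F)F`. On the left I see two small partners. The nitrone has a double bond between C3 and N4, with an ethyl group and a hydrogen on C3 and a methyl group on N4. N4 carries a formal plus charge, and O5, bonded to it, carries a formal minus charge. That gives a chain of three atoms, C3, N4 and O5, with a carbon at one end and an oxygen at the other. The alkyne is a terminal one: C2 carries a hydrogen, C1 carries the trifluoromethyl group, and a triple bond joins them. To make a ring, each end of the chain has to bond to one carbon of the triple bond. Two pairings are open to these atoms, and the product as drawn shows the one that joins C3 to C1 and O5 to C2. So the carbon bearing the trifluoromethyl group ends up next to the carbon bearing the ethyl group, and the carbon bearing the hydrogen is bonded to oxygen. Reading the right side, the new ring has five members, in the order C3, N4, O5, C2, C1. N4 and O5 are still bonded to each other, N4 still has its methyl group, and the formal charges are gone from the drawing. C3 now has four different groups on it: hydrogen, ethyl, N4 and C1. Nothing leaves, and every atom of both partners is in the product. How high is the barrier to closing this ring?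

No structure was relaxed in a solvent: each number there rests on single points at the gas-phase geometries and is set against the gas phase; energies are electronic, at B3LYP-D3(BJ)/def2-SVP, the barrier counted from the complex of the two partners; 0.5 kcal/mol or less counts as about the same. For this ring closure the calculation finds a barrier of 11.7 kcal/mol in the gas phase. The conductor-like model raises the barrier by 0.7 kcal/mol in acetonitrile and raises it by 0.4 kcal/mol in toluene: the second counts as about the same as in the gas phase. SMD raises the barrier by 0.2 kcal/mol in acetonitrile and raises it by 0.2 kcal/mol in toluene: both count as about the same as in the gas phase. The conductor-like model and SMD lie within 0.5 kcal/mol of each other in the barrier, for each solvent. The charges are IAO charges. The labelled atoms are C1 and C2, the two alkyne carbons, and C3, N4 and O5, the carbon, nitrogen and oxygen of the nitrone: at them C3-C1 and O5-C2 form, C3-N4 drops to a single bond and C1-C2 drops to a double bond. Signs aside, the labelled atoms bear 0.21 e less charge at the transition state than at the reactant end of the path. Of every 100 steps computed alike whose labelled atoms bear over 0.10 e less charge, signs aside, at the transition state, acetonitrile in the conductor-like model lowers the barrier in 31, leaves it about the same in 36 and raises it in 33: this step is one of the 33 with the higher barrier; in SMD acetonitrile leaves this step's barrier about the same.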